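The forecaster could see the structures of the step and the bonds that change, but no number of the calculation. Drawn out, the step is `Cc1cccc(C)c1NC(=O)[C@H]1CCC[N@@H+:2]1[C@@:1](Oc1ccccc1)(OC(C)(C)C)[O-:5].c1ccc[nH:6][c:3]1=[O:4]>>c1cc(O[C@:1]([OH:5])([N:2]2CCC[C@@H]2C(Nc2c(C)cccc2C)=O)OC(C)(C)C)ccc1.c1ccc[n:6][c:3]1[OH:4]`.

In the substrate N2 carries H2 and a formal positive charge, and O5 on C1 carries a formal negative charge. The pyridone holds H6 on its ring nitrogen N6, and O4 is the carbonyl oxygen on C3. Between the two sides of the drawing, O5-H6 and H2-O4 form, while N2-H2 and N6-H6 break. The drawing shows a proton relay via 2-pyridone which converts a zwitterionic tetrahedral adduct into the neutral one.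

What should the saddle point look like? The forecaster mistakenly reasoned that the alkoxide at O5 would be sharpened by the nearby ammonium, which in fact lowers its basicity. It expected that base to take H6 first and almost without cost. The forecaster pictured H6 in the transition state as nearly bonded to O5 and only slightly stretched beyond a normal hydroxyl bond. It reasoned that the pyridone would then have pyridonate character and that O4 would become a good base. It expected O4 to pull H2 off N2 in a clearly asynchronous transfer. It also expected a long, partly formed contact between H2 and O4 at the saddle point.

What should the barrier consist of? The forecaster judged that it would be mainly the cost of distorting the ring formed by the two partners and of shifting the protons. It reasoned that zero-point loss in the transferring modes would bring it down further.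

What is the barrier? The origin of both energies and geometries is a neural network potential, OrbMol v2. The measure is gas-phase free energy (low modes after Grimme, at 298 K and 1 atm), from the minimum on the reactant side; in that minimum the molecules lie together as a single complex. The step carries a barrier of 4.4 kcal/mol. The blind forecast of 3.0 kcal/mol for the barrier ended up 1.4 kcal/mol too low. For the step as a whole, the computation returns a reaction energy of -0.8 kcal/mol, between the two end minima, where the products remain together as one complex. Just one starting conformer and arrangement of the partners was followed.

What do the breaking bonds look like? The Wiberg bond orders were computed with GFN2-xTB. The reactant side shows N2-H2 of length 1.04 Å at the start of the path and N6-H6 at 1.04 Å at the path's start. At the transition state, N2-H2 at the saddle, 1.22 Å, is shorter than N6-H6, 1.30 Å. The same picture has N2-H2 with a bond order of 0.52 in the transition state and N6-H6 with a bond order of 0.41. Among the bonds to carbon, it has C1-O5 with a bond order of 1.13 and O4-C3 with a bond order of 1.34.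

What of the forming bond at O5? The product side has O5-H6 measuring 1.00 Å at the path's product end. The saddle point shows O5-H6 with a bond order of 0.46 in the transition structure and O5-H6 at 1.20 Å at the saddle. The forecast of 1.10 Å for O5-H6 turned out 0.10 Å too short.

And the contact at O4? The product side has an H2-O4 distance of 0.99 Å in the path's last minimum. The saddle point shows H2-O4 with a bond order of 0.36 at the saddle and H2-O4 at 1.29 Å at the saddle. The guess of 1.40 Å for H2-O4 lay 0.11 Å too long. The potential aims to copy ωB97M-V/def2-TZVPD. To match DFT on steps of this kind, the energy of the saddle point was lowered by three tenths of a kcal/mol.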